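Let me start with the drawing. I take the dimethoxymethyl member as my model: `CC[N+:4](=[CH2:9])[C-:6](C#N)[C:3](C(OC)OC)=[O:7]>>CC[N:4]1[CH2:9][O:7][C:3](C(OC)OC)=[C:6]1C#N`. N4 carries an ethyl group and a formal plus charge, and it is double-bonded to the methylene end C9. N4 is also bonded to C6, which carries a formal minus charge and the cyano group. Next to C6 stands the carbonyl carbon C3, with its oxygen O7. C3 also bears the group that varies.

Now I trace what has to change. One new bond forms: C9-O7. N4-C9 drops to a single bond. C3-O7 drops to a single bond. C6-C3 rises to a double bond. The formal charges are gone on the other side of the arrow. The product `CC[N:4]1[CH2:9][O:7][C:3](C(OC)OC)=[C:6]1C#N` holds a five-membered ring. Going round it, I meet N4, C9, O7, C3 and C6. All four members make this same change.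

What differs? Only the group on C3. Its attached carbon is bonded directly to C3, and C3 is bonded to O7, the atom that takes up the new bond. I sort the members by that attached carbon. In the dimethoxymethyl member it bears two methoxy oxygens and one hydrogen. In the cyclopentyl member, `C=[N+](CC)[C-](C#N)C(=O)C1CCCC1`, it bears two ring carbons and one hydrogen. Those two form my first pair: one hydrogen on the attached carbon. In the tert-butyl member, `C=[N+](CC)[C-](C#N)C(=O)C(C)(C)C`, the attached carbon bears three methyl groups and no hydrogen. In the isobutyl member, `C=[N+](CC)[C-](C#N)C(=O)CC(C)C`, it is a methylene with two hydrogens, and the branch sits on the next carbon out. Those two form my second pair, and they have little in common beyond being the remainder.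

I have the frame and the groups. How high is the barrier for each member? What else changes from member to member alongside it?

Energies now. Unless the sentence names something else, read every energy as electronic energy at ωB97M-V/def2-TZVP on geometries from B3LYP-D3(BJ)/def2-SVP in the gas phase and every barrier as measured from the reactant at its lowest located minimum.

I begin with the pair that has one hydrogen on the attached carbon. Within this pair, the barrier in electronic energy above the reactant at its lowest located minimum at ωB97M-V/def2-TZVP//B3LYP-D3(BJ)/def2-SVP in the gas phase for the cyclopentyl member, 8.0 kcal/mol, is higher than that for the dimethoxymethyl member, 6.7 kcal/mol.

Then I turn to the second pair. Here, the barrier in electronic energy above the reactant at its lowest located minimum at ωB97M-V/def2-TZVP//B3LYP-D3(BJ)/def2-SVP in the gas phase for the isobutyl member, 7.0 kcal/mol, is higher than that for the tert-butyl member, 5.8 kcal/mol.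

I want the span as well. The four barriers cover a range of 2.2 kcal/mol between the lowest and the highest value of the barrier in electronic energy above the reactant at its lowest located minimum at ωB97M-V/def2-TZVP//B3LYP-D3(BJ)/def2-SVP in the gas phase in the series.

Next question: where does each product lie against its reactant? All four close the same ring, and I take the reaction energy on its own. In rising order of the reaction energy in electronic energy between the reactant and the product, each at its lowest located minimum at ωB97M-V/def2-TZVP//B3LYP-D3(BJ)/def2-SVP in the gas phase: the tert-butyl member, -11.2 kcal/mol; the dimethoxymethyl member, -9.6 kcal/mol, and the isobutyl member, -9.1 kcal/mol, and the cyclopentyl member, -8.9 kcal/mol, about the same.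

Now I move to the transition state itself. How far has the new bond come there, and does that distance along the change differ between the members? I fix the terms before I read anything. The bond orders are of Wiberg's kind, in the IAO basis and the charges are IAO charges, at B3LYP-D3(BJ)/def2-SVP. I place the saddle point on the path. The transition state is early in all four members.

I look at the new bond pair by pair. In the first pair, C9-O7 has made 35% of its change in bond order at the transition state of the dimethoxymethyl member, and C9-O7 has made 36% of its change in bond order at the transition state of the cyclopentyl member. In the second pair, C9-O7 has made 36% of its change in bond order at the transition state of the tert-butyl member, and C9-O7 has made 35% of its change in bond order at the transition state of the isobutyl member.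

One more quantity to try. O7 is the atom next to C3 that takes up the new bond. Does its charge at the transition state change from member to member? The first pair shows a charge of -0.43 e on O7 at the transition state of the dimethoxymethyl member and a charge of -0.43 e on O7 at the transition state of the cyclopentyl member. The second pair shows a charge of -0.43 e on O7 at the transition state of the tert-butyl member and a charge of -0.45 e on O7 at the transition state of the isobutyl member.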